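`N[C:1](O)([CH:5]=O)[C:3](O)=[O:4]`

What happens to the atoms of this molecule when its formyl group ends up on oxygen, and what margin do I keep on the barrier of a further step like it? Start with the ring of four atoms at the saddle point, C1, C3, O4 and C5, where all the bonds change, and read the reaction as drawn: `N[C:1](O)([CH:5]=O)[C:3](O)=[O:4]>>N/[C:1](O)=[C:3](\O)[O:4][CH:5]=O`. In this step, as in every member of its class, a carbon-oxygen bond forms, a carbon-carbon bond breaks, a carbon-carbon single bond becomes a double bond and a carbon-oxygen double bond becomes a single bond; the members are steps that start from one molecule, all from two public data sets and recomputed here. The sorting looks at the changing bonds and at which of them share an atom, at nothing beyond in the molecule; the members hold up to 10 non-hydrogen atoms. The reactant is a carboxylic acid whose carbon C3 carries a hydroxyl group and the double-bonded O4. Its neighbour C1 bears four non-hydrogen substituents: an amino group, a hydroxyl group, C3 and the formyl carbon C5. C5 has one hydrogen and a double-bonded oxygen of its own, and it is tied to the rest of the molecule through C1 alone. O4 is bonded to C3 and to nothing else. Now take the bonds one at a time. C1-C5 breaks, and C5-O4 forms, linking the formyl carbon to the carbonyl oxygen of the acid. C3-O4 drops to a single bond, and C1-C3 rises to a double bond. The product, `N/[C:1](O)=[C:3](\O)[O:4][CH:5]=O`, is a formate ester of an alkene: C1 now bears its amino and hydroxyl groups on a carbon-carbon double bond, C3 bears a hydroxyl group and the ester oxygen O4, and C5 bears O4 in place of C1. The two barriers are taken from the minimum at the reactant end of the path; one level serves throughout, B3LYP-D3(BJ)/def2-SVP, for geometries and harmonic frequencies too; free energies are for an ideal gas at 1 atm, 298.15 K; in this class one molecule passes through the saddle point. A Gibbs free energy of activation adds to the electronic barrier the changes in zero-point energy, thermal enthalpy and, times minus the temperature, entropy. A correction of -1.3 kcal/mol leads from this step's barrier of 57.0 kcal/mol in electronic energy to 55.7 kcal/mol in free energy. 244 of this class's steps give a median correction of -1.8 kcal/mol; their middle four fifths span -3.2 kcal/mol to -0.4 kcal/mol; the step told here lies inside that range. With 1.8 kcal/mol taken off, the electronic barrier met the barrier in free energy within 1.4 kcal/mol in at least four of five counted steps; the same serves for a further step of the class. Here: 55.2 kcal/mol with the median correction, 55.7 kcal/mol by the calculation: 0.5 kcal/mol apart, inside the margin.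

How often such an estimate holds was counted on some computed cases of the class; for further cases it may hold less often.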